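I start with what is drawn. The nitrone is `c1ccc([N+:4](=[CH2:3])[O-:6])cc1`: a phenyl group and O6 sit on N4, and C3 is a plain methylene end. The alkene is `C[CH:1]=[CH2:9]` in one member and `CO[CH:1]=[CH2:9]` in the other. One thing differs: the group on C1, methyl or methoxy. That group stands directly on a reacting atom, and C3-C1 forms right there. C9 is the unsubstituted terminal carbon, and O6-C9 forms there. So two bonds form, and the reacting atoms make a ring of five atoms. Both members take the endo path.

What should the change do? The forecaster reasoned that methoxy would push the alkene's filled pi level up further than methyl. It argued that this would narrow the frontier gap with the nitrone and should lower the barrier. The forecaster thought that having the oxygen on the carbon joining C3 would mute that advantage. The forecaster concluded that the orbital effect should still outweigh this, and that the methoxy member would have the lower barrier. It guessed a figure for the gap too.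

For the energies, unless something else is named, barriers are counted from the separated molecules and given in electronic energy, in the gas phase, at ωB97M-V/def2-TZVP//B3LYP-D3(BJ)/def2-SVP. The blind forecast that the methoxy member would have the lower barrier does not hold: the barrier in electronic energy above the separated molecules at ωB97M-V/def2-TZVP//B3LYP-D3(BJ)/def2-SVP in the gas phase for the methoxy member, 16.1 kcal/mol, is higher than that for the methyl member, 11.3 kcal/mol. On the size of the gap, the blind forecast of 1.5 kcal/mol for the gap by which the methoxy member would lie below the other, both barriers taken in electronic energy above the separated molecules at ωB97M-V/def2-TZVP//B3LYP-D3(BJ)/def2-SVP in the gas phase, came out 6.3 kcal/mol too large. Set side by side, the barrier in electronic energy above the separated molecules at ωB97M-V/def2-TZVP//B3LYP-D3(BJ)/def2-SVP in the gas phase of the methoxy member lies 4.8 kcal/mol above that of the methyl member.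

Now I go into each transition state. The bond orders are of Wiberg's kind, in the IAO basis and the charges are IAO charges, at B3LYP-D3(BJ)/def2-SVP. I take C3-C1 now, the bond at the carbon that carries the group. C3-C1 stands at 39% of its change in bond order at the transition state of the methyl member, and C3-C1 stands at 44% of its change in bond order at the transition state of the methoxy member.

Then I turn to O6-C9 and to the atoms C3 and O6. The two members are about the same in the share of its change in bond order that O6-C9 has made, the charge on C3 and the charge on O6, all at the transition state.

I go back to C1 and read its charge. The charge on C1 at the transition state of the methoxy member, 0.04 e, is more positive than that at the transition state of the methyl member, -0.15 e.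

Where does the step end? The reaction energy in electronic energy between the separate, relaxed molecules of the two sides at ωB97M-V/def2-TZVP//B3LYP-D3(BJ)/def2-SVP in the gas phase for the methyl member, -38.1 kcal/mol, is lower than that for the methoxy member, -34.1 kcal/mol.

I set the two members side by side once more. The barrier in electronic energy above the separated molecules at B3LYP-D3(BJ)/def2-SVP in the gas phase for the methoxy member, 9.8 kcal/mol, is higher than that for the methyl member, 5.4 kcal/mol.

I finish at C9, the unsubstituted terminal carbon. The charge on C9 at the transition state of the methyl member, -0.23 e, is more positive than that at the transition state of the methoxy member, -0.28 e.

Does the charge on C9 go along with the barrier here?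

In this pair the lower barrier in electronic energy above the separated molecules at ωB97M-V/def2-TZVP//B3LYP-D3(BJ)/def2-SVP in the gas phase goes with the less negative charge on C9 at the transition state.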